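Which groups sit on the reacting atoms, and what can be trusted before any energy is known? The drawing is the safest evidence: `N#Cc1ccc([N:2]=[N+:4]=[N-:6])cc1.CC(=O)[C:1]#[CH:9]>>CC(=O)[c:1]1[n:2](-c2ccc(C#N)cc2)[n:4][n:6][cH:9]1`. N2 is the azide nitrogen that carries the benzene ring, and a cyano group stands para to it on that ring. N4 lies in the middle of the azide chain and N6 at its end. On the triple bond, C1 carries the acetyl group and C9 carries a hydrogen. Two bonds form, N2-C1 and N6-C9, and the product is drawn with a five-membered ring of three nitrogens and two carbons.

The step drawn here, read from left to right, is a 1,3-dipolar cycloaddition of an azide to an alkyne.

The forecaster reasoned that the acetyl group pulls density along the triple bond and that N6 should attack C9. It thought that the aryl group on N2 and the acetyl group on C1 would hinder each other and push the barrier up. The forecaster expected a reaction energy well below zero because new sigma bonds would replace pi bonds and the azide would lose its charge separation.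

Before any height can be tested, its terms have to be fixed. What follows is electronic energy at ωB97M-V/def2-TZVP on geometries from B3LYP-D3(BJ)/def2-SVP in the gas phase, with each barrier counted from the separated molecules, wherever nothing else is named.

How high is the saddle point, then? The calculation arrives at a barrier that comes to 17.2 kcal/mol in electronic energy above the separated molecules at ωB97M-V/def2-TZVP//B3LYP-D3(BJ)/def2-SVP in the gas phase. The blind forecast of 21.0 kcal/mol for the barrier in electronic energy above the separated molecules at ωB97M-V/def2-TZVP//B3LYP-D3(BJ)/def2-SVP in the gas phase proved 3.8 kcal/mol too high.

Does that number survive a change in the kind of energy? Zero-point energy is the obvious thing to check, and here the calculation reaches a barrier that comes to 18.0 kcal/mol in electronic energy with zero-point energy above the separated molecules at ωB97M-V/def2-TZVP//B3LYP-D3(BJ)/def2-SVP in the gas phase. Enthalpy brings a barrier that comes to 17.6 kcal/mol in enthalpy above the separated molecules at ωB97M-V/def2-TZVP//B3LYP-D3(BJ)/def2-SVP in the gas phase. Free energy has to be examined as well, and the harmonic treatment yields a barrier that comes to 30.0 kcal/mol in free energy (harmonic, 1 atm) above the separated molecules at ωB97M-V/def2-TZVP//B3LYP-D3(BJ)/def2-SVP in the gas phase.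

What about the softest vibrations? The treatment of low modes after Grimme gives each vibration an entropy between that of a harmonic oscillator and that of a free rotor, closer to the rotor the softer the vibration, while zero-point energy and enthalpy stay harmonic. With it the calculation reaches a barrier that comes to 31.3 kcal/mol in free energy (low modes after Grimme, 1 atm) above the separated molecules at ωB97M-V/def2-TZVP//B3LYP-D3(BJ)/def2-SVP in the gas phase.

The standard state is one more choice to inspect. The harmonic treatment now delivers a barrier that comes to 28.2 kcal/mol in free energy (harmonic, 1 M) above the separated molecules at ωB97M-V/def2-TZVP//B3LYP-D3(BJ)/def2-SVP in the gas phase. The low-mode treatment delivers a barrier that comes to 29.4 kcal/mol in free energy (low modes after Grimme, 1 M) above the separated molecules at ωB97M-V/def2-TZVP//B3LYP-D3(BJ)/def2-SVP in the gas phase.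

All of these count from the separated molecules, so is there another zero? The complex of the two partners is one, and from it the calculation reports a barrier that comes to 23.0 kcal/mol in electronic energy above the complex of the two partners at ωB97M-V/def2-TZVP//B3LYP-D3(BJ)/def2-SVP in the gas phase. Free energy with the low-mode treatment comes to a barrier that comes to 24.1 kcal/mol in free energy (low modes after Grimme, 1 atm) above the complex of the two partners at ωB97M-V/def2-TZVP//B3LYP-D3(BJ)/def2-SVP in the gas phase.

How far apart do the two zeros lie? Counted from the complex of the two partners the barrier in electronic energy at B3LYP-D3(BJ)/def2-SVP in the gas phase is 7.4 kcal/mol higher than counted from the separated molecules. The depth of the complex is no sharp number here: in a double-zeta basis close partners borrow each other's basis functions, and that lowers both the complex and the transition state by a few kcal/mol against the separated molecules.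

Where does the step lead? The step has a reaction energy that comes to -72.2 kcal/mol in electronic energy between the separate, relaxed molecules of the two sides at ωB97M-V/def2-TZVP//B3LYP-D3(BJ)/def2-SVP in the gas phase. The blind forecast of -62.0 kcal/mol for the reaction energy in electronic energy between the separate, relaxed molecules of the two sides at ωB97M-V/def2-TZVP//B3LYP-D3(BJ)/def2-SVP in the gas phase proved 10.2 kcal/mol too high. The path has a reaction energy that comes to -66.5 kcal/mol in electronic energy between the minima at the two ends of the path at ωB97M-V/def2-TZVP//B3LYP-D3(BJ)/def2-SVP in the gas phase. The calculation also reports a reaction energy that comes to -65.0 kcal/mol in electronic energy between the minima at the two ends of the path at B3LYP-D3(BJ)/def2-SVP in the gas phase.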